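`CC(C)(C)C[C@:1]1(F)[N:6]=[N:3]1`

A: The bonds to look at are C1-N6 and C1-N3, both of which break in `CC(C)(C)C[C@:1]1(F)[N:6]=[N:3]1>>CC(C)(C)C[C:1]F.[N:6]#[N:3]`.

B: What stands on C1 in the reactant?

A: Fluorine and a methylene group bearing a tert-butyl group. The reactant also holds a three-membered ring. On the product side, C1 carries those two substituents and nothing else, and N6-N3 is drawn triple in the free molecule, where the ring drew it double.

B: Give the step its name.

A: The step drawn here, read from left to right, is a loss of dinitrogen from a diazirine to a carbene.

B: Then how high is the climb, and which number do you mean by "the barrier"? One and the same saddle point can be quoted in several ways.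

A: Take the setting for this step: the setting, unless another is named: electronic energy, ωB97M-V/def2-TZVP//B3LYP-D3(BJ)/def2-SVP, the gas phase; a barrier is measured from the reactant at its lowest located minimum. The step faces a barrier above the reactant at its lowest located minimum, in electronic energy at ωB97M-V/def2-TZVP//B3LYP-D3(BJ)/def2-SVP in the gas phase that comes to 36.8 kcal/mol.

B: That is the bare electronic energy. What stands beside it once zero-point energy enters?

A: The calculation has a barrier above the reactant at its lowest located minimum, in electronic energy with zero-point energy at ωB97M-V/def2-TZVP//B3LYP-D3(BJ)/def2-SVP in the gas phase that comes to 34.4 kcal/mol.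

B: And the enthalpy?

A: The saddle point presents a barrier above the reactant at its lowest located minimum, in enthalpy at ωB97M-V/def2-TZVP//B3LYP-D3(BJ)/def2-SVP in the gas phase that comes to 34.7 kcal/mol.

B: Before we go on, what is the free energy of activation?

A: It is the difference between the saddle point and the reactant in the thermodynamic potential that enters the rate constant. The computed value is a barrier above the reactant at its lowest located minimum, in free energy (harmonic, 1 atm) at ωB97M-V/def2-TZVP//B3LYP-D3(BJ)/def2-SVP in the gas phase that comes to 34.4 kcal/mol.

B: What becomes of it when the low modes get their own treatment?

A: The next entry is a barrier above the reactant at its lowest located minimum, in free energy (low modes after Grimme, 1 atm) at ωB97M-V/def2-TZVP//B3LYP-D3(BJ)/def2-SVP in the gas phase that comes to 34.2 kcal/mol.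

B: And the standard state?

A: The step then faces a barrier above the reactant at its lowest located minimum, in free energy (harmonic, 1 M) at ωB97M-V/def2-TZVP//B3LYP-D3(BJ)/def2-SVP in the gas phase that comes to 34.4 kcal/mol, alongside a barrier above the reactant at its lowest located minimum, in free energy (low modes after Grimme, 1 M) at ωB97M-V/def2-TZVP//B3LYP-D3(BJ)/def2-SVP in the gas phase that comes to 34.2 kcal/mol.

B: Can you state those corrections as shifts on their own?

A: Counted as a shift, going from electronic energy to free energy (harmonic, 1 atm) at B3LYP-D3(BJ)/def2-SVP in the gas phase lowers the barrier, counted from the reactant at its lowest located minimum, by 2.4 kcal/mol. Beside it, going from electronic energy to free energy (low modes after Grimme, 1 atm) at B3LYP-D3(BJ)/def2-SVP in the gas phase lowers the barrier, counted from the reactant at its lowest located minimum, by 2.6 kcal/mol.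

B: Where does the step lead, once the saddle point is passed?

A: The step has a 5.9 kcal/mol reaction energy between the minima at the two ends of the path, in electronic energy at ωB97M-V/def2-TZVP//B3LYP-D3(BJ)/def2-SVP in the gas phase. It also has a 12.2 kcal/mol reaction energy between the minima at the two ends of the path, in electronic energy at B3LYP-D3(BJ)/def2-SVP in the gas phase.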